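Bonds to make in `CC(=O)O/[CH:1]=[CH:3]/[CH:5]=[CH:8]/C.FC[CH:4]=[O:7]>>CC(=O)O[C@@H:1]1[CH:3]=[CH:5][C@H:8](C)[C@H:4](CF)[O:7]1`: C8-C4 and C1-O7. Two bonds form and no bond breaks outright. C4-O7 drops to a single bond, C8-C5 and C3-C1 drop to single bonds, and C5-C3 rises to a double bond. C1 carries the acetoxy group, C8 the methyl group and C4 the fluoromethyl group. The product ring holds six atoms: C1, C3, C5, C8, C4 and O7.

The step drawn here, read from left to right, is a hetero-Diels-Alder reaction of a diene with a heterodienophile.

The calculated transition state is endo, its reacting atoms forming a ring of six atoms. Note to self: one saddle point, several honest numbers. How high is the barrier, in which kind of energy, and counted from which starting point? Where does the step end?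

Unless something else is named, an energy here is an electronic energy at ωB97M-V/def2-TZVP on geometries from B3LYP-D3(BJ)/def2-SVP in the gas phase and a barrier is counted from the separated molecules. Bare electronic energy is the base line: the calculation finds an 18.2 kcal/mol barrier in electronic energy above the separated molecules at ωB97M-V/def2-TZVP//B3LYP-D3(BJ)/def2-SVP in the gas phase. Zero-point energy comes next, with a 20.9 kcal/mol barrier in electronic energy with zero-point energy above the separated molecules at ωB97M-V/def2-TZVP//B3LYP-D3(BJ)/def2-SVP in the gas phase. Enthalpy is the next rung, and there the step carries a 19.6 kcal/mol barrier in enthalpy above the separated molecules at ωB97M-V/def2-TZVP//B3LYP-D3(BJ)/def2-SVP in the gas phase.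

The free energy of activation is the free-energy difference between the saddle point and the starting state, the quantity that goes into a rate expression. With harmonic vibrations and the atmosphere standard state, the step shows a 35.1 kcal/mol barrier in free energy (harmonic, 1 atm) above the separated molecules at ωB97M-V/def2-TZVP//B3LYP-D3(BJ)/def2-SVP in the gas phase. Swapping the treatment of the low modes gives a 35.3 kcal/mol barrier in free energy (low modes after Grimme, 1 atm) above the separated molecules at ωB97M-V/def2-TZVP//B3LYP-D3(BJ)/def2-SVP in the gas phase. The standard state is the last switch. Harmonic again, it comes to a 33.2 kcal/mol barrier in free energy (harmonic, 1 M) above the separated molecules at ωB97M-V/def2-TZVP//B3LYP-D3(BJ)/def2-SVP in the gas phase. With the low modes after Grimme, the figure is a 33.4 kcal/mol barrier in free energy (low modes after Grimme, 1 M) above the separated molecules at ωB97M-V/def2-TZVP//B3LYP-D3(BJ)/def2-SVP in the gas phase.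

And from where else can the count start? From the complex, the calculation has a 20.0 kcal/mol barrier in electronic energy above the complex of the two partners at ωB97M-V/def2-TZVP//B3LYP-D3(BJ)/def2-SVP in the gas phase. The same zero in free energy carries a 25.6 kcal/mol barrier in free energy (harmonic, 1 M) above the complex of the two partners at ωB97M-V/def2-TZVP//B3LYP-D3(BJ)/def2-SVP in the gas phase. With the low modes after Grimme it carries a 24.1 kcal/mol barrier in free energy (low modes after Grimme, 1 M) above the complex of the two partners at ωB97M-V/def2-TZVP//B3LYP-D3(BJ)/def2-SVP in the gas phase.

Counted from the complex of the two partners the barrier in electronic energy at B3LYP-D3(BJ)/def2-SVP in the gas phase is 4.1 kcal/mol higher than counted from the separated molecules. Keep basis-set superposition in mind: with a double-zeta basis, partners that sit close use each other's basis functions, so the complex and the saddle point both come out a few kcal/mol too low relative to the separated molecules.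

Last, where the step leads. The path ends with a -29.8 kcal/mol reaction energy in electronic energy between the minima at the two ends of the path at ωB97M-V/def2-TZVP//B3LYP-D3(BJ)/def2-SVP in the gas phase. The geometry method finds a -26.6 kcal/mol reaction energy in electronic energy between the minima at the two ends of the path at B3LYP-D3(BJ)/def2-SVP in the gas phase.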